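`C[C:2]#[N+:5][CH2-:7].CC(C)(C)[C:6]#[CH:9]>>CC(C)(C)[C:6]1=[CH:9][CH2:7][N:5]=[C:2]1C`

`C[C:2]#[N+:5][CH2-:7].c1ccc([C:6]#[CH:9])nc1>>C[C:2]1=[N:5][CH2:7][CH:9]=[C:6]1c1ccccn1`

The two reactions drawn here belong to one class: read from left to right, each is a 1,3-dipolar cycloaddition of a nitrile ylide to an alkyne.

One group separates the two drawings: the tert-butyl member carries a tert-butyl group on C6 of the alkyne, and the 2-pyridyl member carries a 2-pyridyl group on that same atom. The tert-butyl group is bound through its central carbon, which bears three methyl groups. The 2-pyridyl group is a six-membered ring with one nitrogen, bound through the ring carbon next to that nitrogen. C6 takes up a new bond in the reaction, and the changed group stands directly on it. The nitrile ylide is the same molecule in both members: C2 bears a methyl group and a triple bond to N5, which carries the formal positive charge, and N5 is bound to the methylene carbon C7, which carries the formal negative charge. The other alkyne carbon, C9, bears one hydrogen. In both reactions two bonds form, C2-C6 and C7-C9, and no drawn bond breaks. C6-C9, a triple bond in the alkyne, is drawn as a double bond in the product, and N5 ends with a double bond to C2. Each product contains a five-membered ring of four carbons and one nitrogen. There C2 keeps its methyl group, C6 keeps the varied group, and C7 stands as a methylene between N5 and C9.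

At 1.0 kcal/mol or less a gap counts as too close to call; each structure is the one optimised at B3LYP-D3(BJ)/def2-SVP, whatever the level of its energy; the barriers are given in electronic energy, in the gas phase; either member's barrier starts from the separated molecules.

At M06-2X/def2-TZVP the barrier is 9.0 kcal/mol for the tert-butyl member and 5.0 kcal/mol for the 2-pyridyl member; the 2-pyridyl member's is the lower by 4.0 kcal/mol.

At ωB97M-V/def2-TZVP, the tert-butyl member has a barrier of 8.5 kcal/mol and the 2-pyridyl member one of 4.8 kcal/mol; between the two lies a gap of 3.7 kcal/mol, the 2-pyridyl member being the lower.

The barriers move by -0.5 kcal/mol for the tert-butyl member and by -0.2 kcal/mol for the 2-pyridyl member between M06-2X/def2-TZVP and ωB97M-V/def2-TZVP; the gap between the two, counted as the 2-pyridyl member's barrier less the tert-butyl member's, changes from -4.0 kcal/mol to -3.7 kcal/mol, by 0.3 kcal/mol.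

Among 218 counted pairs that 239 reactions of the class form, a gap moves by 0.2 kcal/mol in the median where a barrier moves by 0.4 kcal/mol (sizes alone), and by 0.3 kcal/mol or less in eight pairs of ten; among the 131 pairs with a called gap at M06-2X/def2-TZVP the order is the same at ωB97M-V/def2-TZVP for 126, the other way round for none and too close to call for 5; this pair is among those counted.

For a further pair of this class, the gap at M06-2X/def2-TZVP carries over to ωB97M-V/def2-TZVP as it is, within 0.3 kcal/mol in eight cases of ten; the barriers themselves move at least twice as far: 0.4 kcal/mol in the median against 0.2 kcal/mol; the 0.3 kcal/mol comes from the spread of the gaps' moves and says nothing of the error of either level.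

Here the gap moves by 0.3 kcal/mol, which is within the allowance of 0.3 kcal/mol; the pair's order holds: the 2-pyridyl member has the lower barrier at M06-2X/def2-TZVP and at ωB97M-V/def2-TZVP.

How often such an estimate holds was counted on some computed cases of the class; for further cases it may hold less often.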